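`CCC(=O)[C@@H:7]([CH:8]=[CH2:6])[O:2][C:4](OC)=[CH2:9]`

Two bonds carry this rearrangement: C9-C6 forms and O2-C7 breaks. The reactant `CCC(=O)[C@@H:7]([CH:8]=[CH2:6])[O:2][C:4](OC)=[CH2:9]` holds both ends in one molecule. C7 bears the vinyl group C8-C6, the propanoyl group and the oxygen O2; O2 is bonded to C4, which carries a methoxy group and the terminal methylene C9. In the product `CCC(=O)/[CH:7]=[CH:8]\[CH2:6][CH2:9][C:4](OC)=[O:2]` the remaining four bonds of the reacting chain have changed as well. C4-O2 rises to a double bond, and C9-C4 drops to a single bond, which turns C4 into the carbon of a methyl ester. C7-C8 rises to a double bond next to the ketone, and C8-C6 drops to a single bond. The whole step reads `CCC(=O)[C@@H:7]([CH:8]=[CH2:6])[O:2][C:4](OC)=[CH2:9]>>CCC(=O)/[CH:7]=[CH:8]\[CH2:6][CH2:9][C:4](OC)=[O:2]`.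

At the saddle point the reacting atoms form a ring of six atoms, in a boat shape, with the ketone carbonyl group s-cis to the forming C7-C8 double bond. The saddle point and the minima on both sides were optimised at B3LYP-D3(BJ)/def2-SVP in the gas phase; every other level discussed below enters as a single point on those geometries.

Two questions remain open. How high is the barrier of this step? And by how much does the number differ when the same stationary points are evaluated at another level? A convention is needed at this point: what follows is electronic energy at B3LYP-D3(BJ)/def2-SVP in the gas phase wherever nothing else is named, with each barrier counted from the reactant at its lowest located minimum.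

The shifts are taken in turn, beginning with a second basis set for the geometry's own method: in electronic energy in the gas phase, the change from B3LYP-D3(BJ)/def2-SVP to B3LYP-D3(BJ)/6-31G(d)//B3LYP-D3(BJ)/def2-SVP lowers the barrier, counted from the reactant at its lowest located minimum, by 1.7 kcal/mol. For the next pair of levels the calculation finds that in electronic energy in the gas phase, the change from B3LYP-D3(BJ)/def2-SVP to M06-2X/6-311+G(d,p)//B3LYP-D3(BJ)/def2-SVP raises the barrier, counted from the reactant at its lowest located minimum, by 7.8 kcal/mol. With the other basis set of that pair, in electronic energy in the gas phase, the change from B3LYP-D3(BJ)/def2-SVP to M06-2X/def2-TZVP//B3LYP-D3(BJ)/def2-SVP raises the barrier, counted from the reactant at its lowest located minimum, by 8.6 kcal/mol. The last pair is treated in the same way, and in electronic energy in the gas phase, the change from B3LYP-D3(BJ)/def2-SVP to ωB97X-D/6-311+G(d,p)//B3LYP-D3(BJ)/def2-SVP raises the barrier, counted from the reactant at its lowest located minimum, by 5.7 kcal/mol. Finally, in electronic energy in the gas phase, the change from B3LYP-D3(BJ)/def2-SVP to ωB97X-D/def2-SVP//B3LYP-D3(BJ)/def2-SVP raises the barrier, counted from the reactant at its lowest located minimum, by 7.0 kcal/mol.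

What these shifts show concerns these levels and this one saddle point, nothing beyond. Which of the values stands closest to the true barrier is a question that the present calculations leave open. The barriers themselves are given in the same order of levels: on the geometries optimised at B3LYP-D3(BJ)/def2-SVP, the saddle point's and those of the minima on both sides, the barrier in electronic energy above the reactant at its lowest located minimum in the gas phase comes to 20.6 kcal/mol at B3LYP-D3(BJ)/def2-SVP, 18.9 kcal/mol at B3LYP-D3(BJ)/6-31G(d), 28.3 kcal/mol at M06-2X/6-311+G(d,p), 29.2 kcal/mol at M06-2X/def2-TZVP, 26.3 kcal/mol at ωB97X-D/6-311+G(d,p) and 27.6 kcal/mol at ωB97X-D/def2-SVP.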